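`C[C:1](C)=[N+:9]=[N-:6].C[C:3](C)=[CH2:7]`

Start with what the drawings show. In both reactions `C[C:1](C)=[N+:9]=[N-:6]` meets a carbon-carbon double bond: C1 bonds to C3, N6 bonds to C7, and a ring of five atoms closes, giving `C[C:3]1(C)[CH2:7][N:6]=[N:9][C:1]1(C)C` in one case and `C[C:1]1(C)[N:9]=[N:6][CH2:7][C@@:3]1(C)[N+](=O)[O-]` in the other. C3-C7 and C1-N9 each drop to a single bond. C7 is a methylene end in both reactions. C3 carries one methyl group in both, and its other group is the one change: a methyl group in `C=C(C)C`, a nitro group in `C=C(C)[N+](=O)[O-]`. Call these the methyl member and the nitro member. The varied group therefore sits directly on an atom that gains a bond.

Three things have to be known. Does the group on C3 touch the barrier? Does it touch C1-C3 alone, or N6-C7 as well? Does anything show at C1, the atom that meets C3?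

Barriers need a convention: barriers are counted from the separated molecules; unless something else is named they are given in electronic energy, in the gas phase, at ωB97M-V/def2-TZVP//B3LYP-D3(BJ)/def2-SVP. Now the barrier itself: in the calculation, from the methyl member to the nitro member the barrier in electronic energy above the separated molecules at ωB97M-V/def2-TZVP//B3LYP-D3(BJ)/def2-SVP in the gas phase goes down by 11.3 kcal/mol, from 18.0 kcal/mol to 6.7 kcal/mol.

What, then, differs at the transition state? Bond orders and charges need defining before that can be asked: the bond orders are of Wiberg's kind, in the IAO basis and the charges are IAO charges, at B3LYP-D3(BJ)/def2-SVP. Where on the path does each transition state stand? Here, the transition state is early in both members. How far have the forming bonds come on average, and what charge sits on C3, the carbon that bears the change? The optimised structures answer plainly: the two members are about the same in the mean share of their change in bond order that the two forming bonds have made and the charge on C3, all at the transition state.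

Now the two forming bonds in the methyl member: at the transition state of the methyl member, N6-C7 and C1-C3 are about equally far along. How evenly do they change across the pair? Computed, the synchronicity at the transition state of the nitro member, 0.82, is smaller than that at the transition state of the methyl member, 0.99.

A sceptic next looks at the other end of the double bond, at C7, the methylene carbon that meets N6. There the calculation finds that the charge on C7 at the transition state of the methyl member, -0.31 e, is more negative than that at the transition state of the nitro member, -0.27 e. N6 itself shows a charge of -0.10 e on N6 at the transition state of the methyl member, beside a charge of -0.08 e on N6 at the transition state of the nitro member.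

Where does the step end? By the calculation, the reaction energy in electronic energy between the separate, relaxed molecules of the two sides at ωB97M-V/def2-TZVP//B3LYP-D3(BJ)/def2-SVP in the gas phase for the methyl member, -39.2 kcal/mol, is higher than that for the nitro member, -41.4 kcal/mol.

A sceptic also asks how far the effect hangs on the level of theory. The computed answer is that the barrier in electronic energy above the separated molecules at B3LYP-D3(BJ)/def2-SVP in the gas phase for the nitro member, 2.5 kcal/mol, is lower than that for the methyl member, 14.4 kcal/mol.

That leaves C1, the carbon that meets the changed atom. At this atom, the charge on C1 at the transition state of the methyl member, 0.02 e, is more negative than that at the transition state of the nitro member, 0.06 e.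

Does the barrier go along with the charge on C1 in this pair?

In this pair the lower barrier in electronic energy above the separated molecules at ωB97M-V/def2-TZVP//B3LYP-D3(BJ)/def2-SVP in the gas phase goes with the more positive charge on C1 at the transition state.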